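The bonds to be made and broken in `C[B:2](C)[CH2:1][C:7](C1OCCO1)=[O:4]>>C[B:2](C)[O:4][C:7](C1OCCO1)=[CH2:1]` are these: B2-O4 forms and B2-C1 breaks. The step drawn here, read from left to right, is a 1,3-shift of boron from carbon to oxygen in an alpha-boryl ketone. The reactant, `C[B:2](C)[CH2:1][C:7](=[O:4])C1OCCO1`, is a neutral molecule with no formal charge on any atom. B2 is a three-coordinate boron: it bears two methyl groups and the methylene carbon C1, and no oxygen is attached to it. C1 carries two hydrogens and is joined on its other side to the carbonyl carbon C7. C7 bears O4 as its carbonyl oxygen, and its third substituent is a five-membered ring of three carbons and two oxygens, attached through the ring carbon that stands between the two oxygens. That ring carbon carries one hydrogen. The four reacting atoms form an open chain as drawn, running B2, C1, C7, O4, with boron at one end and oxygen at the other. Two bonds of this chain also change their order: C1-C7 rises to a double bond and C7-O4 drops to a single bond. Reactant and product are isomers. In the product, `[CH2:1]=[C:7]([O:4][B:2](C)C)C1OCCO1`, O4 links C7 to B2, and C1 is a methylene end doubly bonded to C7. The two methyl groups on boron and the five-membered ring keep their connections in the step as drawn, and none of the ring's bonds stands among those that change. Gas phase, electronic energies, barriers from the reactant at its lowest located minimum; the geometries come from B3LYP-D3(BJ)/def2-SVP. The barrier of this step: 16.1 kcal/mol at B3LYP-D3(BJ)/def2-SVP; 16.4 kcal/mol at B3LYP-D3(BJ)/def2-TZVP; the move, +0.3 kcal/mol. For that change the class's median is +1.4 kcal/mol over 41 steps computed alike; eight of ten lie between +0.7 kcal/mol and +1.7 kcal/mol; this step lies under the lower end of that span. A next step of this class computed alike: its barrier at B3LYP-D3(BJ)/def2-SVP plus the class's median, give or take 0.7 kcal/mol, is what to expect at B3LYP-D3(BJ)/def2-TZVP: it held in eight of ten or more of these steps. For this step the sum is 17.5 kcal/mol and the barrier at B3LYP-D3(BJ)/def2-TZVP 16.4 kcal/mol: 1.1 kcal/mol apart, outside the allowance; without the median added the miss is 0.3 kcal/mol; this step is one of the 41 steps counted.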